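Look first at what sits around the reacting atoms in `C[Si](C)(C)C[CH2:4][C:9](=O)[N-:7][Cl:8]>>C[Si](C)(C)C[CH2:4][N:7]=[C:9]=O.[Cl-:8]`. N7 carries the formal negative charge and bears Cl8. N7 is also bonded to the carbonyl carbon C9, and C9 is bonded to the methylene carbon C4. The next carbon along the chain carries the trimethylsilyl group. On the right, N7 stands between C4 and C9, and Cl8 is a separate chloride ion.

The step drawn here, read from left to right, is a Hofmann rearrangement of an N-haloamide anion to an isocyanate and a halide ion.

So what has to change? C4-N7 forms, C4-C9 breaks and N7-Cl8 breaks, and C9-N7 rises to a double bond.

Now the questions. How high is the barrier of this step? Which kind of energy do you quote it in? And from which point do you start the count?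

First, fix the convention: barriers are counted from the reactant at its lowest located minimum; unless something else is named they are given in electronic energy, in a conductor-like polarizable continuum model of water, at ωB97M-V/def2-TZVP//B3LYP-D3(BJ)/ma-def2-SVP (with p functions on hydrogen); the geometries were optimised in that medium too. This step faces a 20.3 kcal/mol barrier in electronic energy above the reactant at its lowest located minimum at ωB97M-V/def2-TZVP//B3LYP-D3(BJ)/ma-def2-SVP (with p functions on hydrogen) in a conductor-like polarizable continuum model of water.

What happens when you leave the bare electronic energy? Next comes an 18.4 kcal/mol barrier in electronic energy with zero-point energy above the reactant at its lowest located minimum at ωB97M-V/def2-TZVP//B3LYP-D3(BJ)/ma-def2-SVP (with p functions on hydrogen) in a conductor-like polarizable continuum model of water. Going from electronic energy to electronic energy with zero-point energy at B3LYP-D3(BJ)/ma-def2-SVP (with p functions on hydrogen) in a conductor-like polarizable continuum model of water lowers the barrier, counted from the reactant at its lowest located minimum, by 1.9 kcal/mol.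

Now enthalpy. The enthalpy of activation is the difference in enthalpy between the transition state and the reactant. For this step you have an 18.9 kcal/mol barrier in enthalpy above the reactant at its lowest located minimum at ωB97M-V/def2-TZVP//B3LYP-D3(BJ)/ma-def2-SVP (with p functions on hydrogen) in a conductor-like polarizable continuum model of water.

And free energy? Here the step shows a 17.0 kcal/mol barrier in free energy (harmonic, 1 atm) above the reactant at its lowest located minimum at ωB97M-V/def2-TZVP//B3LYP-D3(BJ)/ma-def2-SVP (with p functions on hydrogen) in a conductor-like polarizable continuum model of water. Going from electronic energy to free energy (harmonic, 1 atm) at B3LYP-D3(BJ)/ma-def2-SVP (with p functions on hydrogen) in a conductor-like polarizable continuum model of water lowers the barrier, counted from the reactant at its lowest located minimum, by 3.3 kcal/mol.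

How do you treat the low modes? Change that treatment and you arrive at a 17.5 kcal/mol barrier in free energy (low modes after Grimme, 1 atm) above the reactant at its lowest located minimum at ωB97M-V/def2-TZVP//B3LYP-D3(BJ)/ma-def2-SVP (with p functions on hydrogen) in a conductor-like polarizable continuum model of water.

What of the standard state? Move it and the harmonic figure stands at a 17.0 kcal/mol barrier in free energy (harmonic, 1 M) above the reactant at its lowest located minimum at ωB97M-V/def2-TZVP//B3LYP-D3(BJ)/ma-def2-SVP (with p functions on hydrogen) in a conductor-like polarizable continuum model of water. The treatment of the low modes, at that same standard state, leaves you with a 17.5 kcal/mol barrier in free energy (low modes after Grimme, 1 M) above the reactant at its lowest located minimum at ωB97M-V/def2-TZVP//B3LYP-D3(BJ)/ma-def2-SVP (with p functions on hydrogen) in a conductor-like polarizable continuum model of water.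

Now the zero. Every barrier so far starts from the reactant at its lowest located minimum. The left side holds one molecule, so the count has no pair of partners to start from. The path itself begins at a minimum at its reactant end, a starting point of its own. From that point you count a 19.5 kcal/mol barrier in electronic energy above the minimum at the reactant end of the path at ωB97M-V/def2-TZVP//B3LYP-D3(BJ)/ma-def2-SVP (with p functions on hydrogen) in a conductor-like polarizable continuum model of water.

Where does the step lead? The path ends with a -38.9 kcal/mol reaction energy in electronic energy between the minima at the two ends of the path at ωB97M-V/def2-TZVP//B3LYP-D3(BJ)/ma-def2-SVP (with p functions on hydrogen) in a conductor-like polarizable continuum model of water. The calculation also gives a -46.1 kcal/mol reaction energy in electronic energy between the minima at the two ends of the path at B3LYP-D3(BJ)/ma-def2-SVP (with p functions on hydrogen) in a conductor-like polarizable continuum model of water.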